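`C[CH2:5][OH:3].c1coc([C:6](C2CC2)=[O:7])n1>>C[CH:5]=[O:3].c1coc([C@@H:6](C2CC2)[OH:7])n1`

`C[CH2:5][OH:3].FC(F)[C:6](C1CC1)=[O:7]>>C[CH:5]=[O:3].FC(F)[C@H:6](C1CC1)[OH:7]`

Read from left to right, both reactions drawn here are of one class: each is an uncatalysed transfer of two hydrogens from an alcohol to a carbonyl group.

The alcohol is the same in the oxazol-2-yl member and the difluoromethyl member: ethanol, whose C5 carries H5 and whose oxygen O3 carries H3. The other partner is in both a ketone with a cyclopropyl ring on the carbonyl carbon C6, and O7 is the carbonyl oxygen. The bond changes are also the same in both. H5 leaves C5 and goes to C6: H5-C5 breaks and H5-C6 forms. H3 leaves O3 and goes to O7: O3-H3 breaks and H3-O7 forms. C5-O3 rises to a double bond, and C6-O7 drops to a single bond.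

The one thing that differs is the other group on C6. In the oxazol-2-yl member it is a five-membered ring holding one oxygen and one nitrogen, joined to C6 through the ring carbon that stands between those two atoms. In the difluoromethyl member it is a single carbon bearing two fluorines and one hydrogen. In each member this group is bonded directly to a reacting atom: C6, which takes up H5.

Ethanol ends up as acetaldehyde in both. The ketone ends up as a secondary alcohol, with H5, the cyclopropyl ring and the changed group on C6, and the former H3 on O7.

For either member a barrier is the height above the separated molecules; no structure is optimised anew in the solvent model: the geometries are the gas-phase ones; two barriers that lie 1.0 kcal/mol or less apart count as too close to call; electronic energy and the level B3LYP-D3(BJ)/def2-SVP apply to every barrier here.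

In the gas phase, the oxazol-2-yl member has a barrier of 23.2 kcal/mol and the difluoromethyl member one of 18.6 kcal/mol: the two lie 4.6 kcal/mol apart, and the difluoromethyl member has the lower barrier.

The oxazol-2-yl member comes to a barrier of 25.5 kcal/mol in a conductor-like polarizable continuum model of acetonitrile, the difluoromethyl member to one of 20.5 kcal/mol; the gap is 5.0 kcal/mol, and the lower barrier is the difluoromethyl member's.

With the change of medium the oxazol-2-yl member's barrier moves by +2.3 kcal/mol and the difluoromethyl member's by +1.9 kcal/mol; the difluoromethyl member's barrier less the oxazol-2-yl member's makes a gap of -4.6 kcal/mol before the change and of -5.0 kcal/mol after, a move of 0.4 kcal/mol.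

Among 250 counted pairs that 226 reactions of the class form, the sizes of the moves have these medians: 2.4 kcal/mol for a barrier, 0.4 kcal/mol for a gap; for eight of ten gaps the move is 0.9 kcal/mol or less; counted over the 136 pairs whose gap is called in the gas phase: the same order in the conductor-like model of acetonitrile in 111, the other order in none, too close to call in 25; this pair is among those counted.

If a further pair of this class is in question, what the gap is in the gas phase serves as the estimate in the conductor-like model of acetonitrile, and eight of ten stay within 0.9 kcal/mol of that; the barriers themselves move at least twice as far: 2.4 kcal/mol in the median against 0.4 kcal/mol; these numbers are on the change of medium alone, not on how true the continuum model is.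

Worked on this pair: a move of 0.4 kcal/mol, within the allowance of 0.9 kcal/mol; the order of the two holds, with the difluoromethyl member the lower in the gas phase as in the conductor-like model of acetonitrile.

How often such an estimate holds was counted on some computed cases of the class; for further cases it may hold less often.

B3LYP-D3(BJ)/def2-SVP puts the gas-phase barriers too low: on the same geometries ωB97M-V/def2-TZVP gives 31.2 kcal/mol for the oxazol-2-yl member and 27.9 kcal/mol for the difluoromethyl member.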